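In the reaction as drawn, `[BH3-:3][NH3+:5].Cc1ccc([N:8]=[CH2:2])cc1>>[BH2:3][NH2:5].Cc1ccc([NH:8][CH3:2])cc1`, the imine nitrogen N8 bears a para-methylphenyl ring, the imine carbon C2 is a methylene end, and on the other molecule hydrogen H3 sits on boron B3 while hydrogen H5 sits on nitrogen N5. As drawn, from left to right, this step is a transfer of two hydrogens from an amine borane to an imine. The left side holds two molecules. The amine borane `[BH3-:3][NH3+:5]` is drawn with a negative formal charge on B3 and a positive one on N5, joined by a single bond. The imine `[CH2:2]=[N:8]c1ccc(C)cc1` has a double bond between C2 and N8. The right side also holds two molecules. The aminoborane `[BH2:3][NH2:5]` is drawn with no formal charge on B3 or N5, each of which now carries two hydrogens. The amine `[CH3:2][NH:8]c1ccc(C)cc1` is secondary: N8 holds the former H5, and C2 has become a methyl group that holds the former H3. Two bonds are new on the product side, H5-N8 and H3-C2. Two bonds are gone, H5-N5 and B3-H3. C2-N8 drops to a single bond. The hydrogen that reaches carbon comes from boron, and the hydrogen that reaches nitrogen comes from nitrogen. In this class two molecules become two others; a single level serves throughout, B3LYP-D3(BJ)/def2-SVP in the gas phase, for geometries and harmonic frequencies too; each reaction energy is the difference between the separate, relaxed molecules of the two sides: what the product side has, less what the reactant side has. This step has an electronic reaction energy of -35.0 kcal/mol; with zero-point energy it stands at -33.7 kcal/mol: a correction of +1.3 kcal/mol. The correction is a change in zero-point energy, the energy that every vibration keeps even at absolute zero: the product side's less the reactant side's. Over 2,071 computed steps of every class in which two molecules become two others (up to 23 non-hydrogen atoms), the median of the corrections is +1.2 kcal/mol and four in five fall between -0.2 kcal/mol and +1.8 kcal/mol; so a step of no known class is estimated by its electronic reaction energy plus 1.2 kcal/mol, with 1.4 kcal/mol as the margin. A step run backwards has the opposite correction, though, so that estimate holds only for steps like those counted. In this one class 127 steps are counted: median correction +1.7 kcal/mol, four fifths of them between +1.3 kcal/mol and +2.1 kcal/mol; this step's own correction lies at the lower end of that range. The class's rule gives a further step's reaction energy with zero-point energy as its electronic reaction energy plus 1.7 kcal/mol, give or take 0.4 kcal/mol, as far as that range reaches from the median; it is the correction's spread that the margin measures: how accurate the reaction energy is at this level is another matter. For this step the coarser estimate is -33.8 kcal/mol, the computed value -33.7 kcal/mol: 0.1 kcal/mol away, inside the coarser rule's margin of 1.4 kcal/mol. The class's rule yields -35.0 kcal/mol plus 1.7 kcal/mol, that is -33.3 kcal/mol, and leaves 0.4 kcal/mol to the computed -33.7 kcal/mol: inside the class's margin of 0.4 kcal/mol; on this step the rule by the count of molecules is the closer of the two.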